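The case pairs a chloro-substituted nitrile oxide, `Cl[C:9]#[N+:1][O-:3]`, with a fluorinated quinone, `O=C1C=CC(=O)[CH:6]=[C:5]1F`. In the first partner the chlorine sits on C9, which is drawn with a triple bond to N1; N1 carries the formal positive charge and its neighbour O3 the formal negative one. In the second partner C5 and C6 are joined by a double bond within the carbon ring of the quinone. C5 bears the fluorine and has a carbonyl carbon as its other ring neighbour. C6 bears a hydrogen and is attached to the second carbonyl carbon. The ring holds a further carbon-carbon double bond between the two carbonyl groups, with hydrogens only, and the product `O=C1C=CC(=O)[C@H:6]2[C:9](Cl)=[N:1][O:3][C@@:5]12F` keeps it as drawn.

Comparison of the two sides of the equation shows what has to happen. C9-C6 forms and O3-C5 forms, two new bonds that join the partners into a bicyclic product. C9-N1 drops to a double bond, and C6-C5 drops to a single bond. The reacting atoms C9, N1, O3, C5 and C6 make up a ring of five atoms at the transition state. The chlorine ends up on the carbon of the carbon-nitrogen double bond, and the fluorine on the ring-fusion carbon that now also carries oxygen.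

The drawings leave several matters open. How high is the barrier? Where on the path does the transition state lie? Do the carbon-carbon and the carbon-oxygen bond change together, or one after the other? These are taken up in turn along the computed path, from the reactant end to the product end.

Two conventions are needed beforehand. On energies, unless something else is named, an energy here is an electronic energy at B3LYP-D3(BJ)/def2-SVP in the gas phase, and a barrier is counted from the complex of the two partners. On bonding, bond orders are Wiberg bond orders in the IAO basis.

The place to look at near the top of the profile is the pair of gaps that separate the two partners, one at the chlorine-bearing carbon and one at the oxygen end. In the calculation, 25% into the stretch of the path in which the bonds change, the electronic energy at B3LYP-D3(BJ)/def2-SVP in the gas phase stands at 9.9 kcal/mol above the complex of the two partners; C9-C6 is 2.24 Å long (bond order 0.24), O3-C5 is 2.38 Å long (0.16). As to the saddle point itself, the transition state comes at 26% of the stretch of the path in which the bonds change. The climb to it comes out as a 9.8 kcal/mol barrier in electronic energy above the complex of the two partners at B3LYP-D3(BJ)/def2-SVP in the gas phase. A single-point treatment on the same geometries yields a 12.8 kcal/mol barrier in electronic energy above the complex of the two partners at ωB97M-V/def2-TZVP//B3LYP-D3(BJ)/def2-SVP in the gas phase.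

The question of sequence is settled by following both new bonds over the whole stretch. By that measure, along the path C9-C6 changes before O3-C5.

What remains is the product end, where the quantities of interest are the two contacts that close the new heterocycle and the energy of the bicyclic framework relative to the starting complex. There, 100% into the stretch of the path in which the bonds change, the electronic energy at B3LYP-D3(BJ)/def2-SVP in the gas phase stands at 35.0 kcal/mol below the complex of the two partners; C9-C6 is 1.53 Å long (bond order 0.95), O3-C5 is 1.52 Å long (0.86).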